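Start with the groups, as they stand in the drawing: `CC(C)(C)[C@@H:3]([F:2])[CH2:5][SiH3:9]>>CC(C)(C)[CH:3]=[CH2:5].[F:2][SiH3:9]`. On the left is one molecule, a two-carbon chain with a silyl group at one end and a fluorine and a tert-butyl group at the other. The step drawn here, read from left to right, is a four-centre beta-elimination of a 2-substituted ethylsilane. Which atoms do you watch? Begin at C3. It bears F2, one hydrogen, the tert-butyl group and C5, four different neighbours, and the drawing marks it as a stereocentre. Beside it, C5 is a methylene carbon, bearing two hydrogens, C3 and Si9. And Si9? It bears three hydrogens besides C5. Note where that places the two atoms that matter most to you here: F2 sits on C3, Si9 sits on C5, and C3 and C5 are bonded to each other.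

What has to change? Read across the arrow. On the right, F2 is bonded to Si9, and Si9-F2 is the one bond that forms. Two bonds break: C3-F2 and Si9-C5. The remaining change lies between the two carbons: C5-C3 rises to a double bond. What about the hydrogens on C3, C5 and Si9? Each stays on its atom. And the tert-butyl group? It stands on C3 on both sides of the arrow, with none of its bonds changed.

One molecule on the left gives two on the right: the alkene `[CH2:5]=[CH:3]C(C)(C)C`, with its new double bond between C3 and C5, and the fluorosilane `F[SiH3]`, in which silicon now bears fluorine and three hydrogens. Both barriers count from the reactant at its lowest located minimum, at B3LYP-D3(BJ)/def2-SVP in the gas phase, with geometries and harmonic frequencies of that level; in this class one molecule passes through the saddle point. Added here is the change in zero-point energy, the energy that a molecule's vibrations keep even at absolute zero. A correction of -1.4 kcal/mol leads from 32.2 kcal/mol in electronic energy to 30.8 kcal/mol with zero-point energy. 78 reactions counted for the class: a median correction of -1.5 kcal/mol, four in five between -1.8 kcal/mol and -1.2 kcal/mol. Taking 1.5 kcal/mol off the electronic barrier of each of these reactions gave the one with zero-point energy to within 0.3 kcal/mol in at least four cases in five: the margin to keep. For this reaction the median correction gives 30.7 kcal/mol, the computed barrier 30.8 kcal/mol: a gap of 0.1 kcal/mol, inside the margin.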